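The bonds to be made and lost are named here by the atom labels of the reaction as drawn: `C1CC1[N+:4](=[CH2:2])[O-:5].O=C(C(F)(F)F)[CH:3]=[CH2:8]>>O=C(C(F)(F)F)[C@H:3]1[CH2:2][N:4](C2CC2)[O:5][CH2:8]1`. The step drawn here, read from left to right, is a 1,3-dipolar cycloaddition of a nitrone to an alkene. C2-C3 and O5-C8 are the two new bonds, and each joins an atom of the nitrone to an atom of the alkene. The C2-N4 double bond of the nitrone drops to a single bond, and the C3-C8 double bond of the alkene drops to a single bond. On the left, the nitrone `[CH2:2]=[N+:4]([O-:5])C1CC1` has a methylene end, C2, double-bonded to N4. N4 bears a formal positive charge and also carries a cyclopropyl ring and O5, which bears a formal negative charge. In the alkene `[CH2:8]=[CH:3]C(=O)C(F)(F)F`, C8 is the terminal methylene carbon, and C3 bears one hydrogen and a trifluoroacetyl group. On the right stands a single molecule, the product `O=C([C@@H:3]1[CH2:8][O:5][N:4](C2CC2)[CH2:2]1)C(F)(F)F`, whose five-membered ring runs C3, C2, N4, O5, C8 and closes back on C3. N4 and O5 carry no formal charge in this ring, and N4 bears the cyclopropyl ring. C3 is a ring carbon bearing the trifluoroacetyl group and one hydrogen, and it is drawn as a stereocentre.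
Each reaction energy is taken between the separate, relaxed molecules of the two sides; electronic energies in the gas phase are used throughout; one set of geometries, optimised at B3LYP-D3(BJ)/def2-SVP, serves both levels. From M06-2X/def2-TZVP to ωB97M-V/def2-TZVP this step's reaction energy goes from -30.8 kcal/mol to -32.1 kcal/mol, a shift of -1.3 kcal/mol. Within the class, over 482 counted steps, the shift has a median of -1.6 kcal/mol, eight of ten from -2.5 kcal/mol to -0.8 kcal/mol; among those counted, this step lies inside that span. For a further step in this class, the reaction energy at ωB97M-V/def2-TZVP is estimated as the one at M06-2X/def2-TZVP less 1.6 kcal/mol, give or take 0.9 kcal/mol (how far that span reaches from its median); such a margin covers the move from one level to the other and says nothing of the error left at the second. This step by the rule: -30.8 kcal/mol less 1.6 kcal/mol comes to -32.4 kcal/mol; at ωB97M-V/def2-TZVP the calculation gives -32.1 kcal/mol, 0.3 kcal/mol away, inside the margin.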